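What has to happen to the bonds in `[H]/N=[C:6](\C)[C@@H:7](C)[C:4](N)=[O:8]>>[H]/N=[C:6](\C)[O:8]/[C:4](N)=[CH:7]\C`, and how high is the barrier of that step?

C6-O8 has to form and C7-C6 has to break. What is called its class here: steps of two public data sets, computed anew, whose bonds form, break and change in order between the same elements and in the same pattern as this one's.

Let us go through the reactant slowly. It is a single open-chain molecule, and its reacting atoms lie along the stretch C6, C7, C4, O8. C4 is the carbonyl carbon of a primary amide: it bears an amino group, a double bond to O8 and a single bond to C7. C7 is a stereocentre as drawn, with one hydrogen, one methyl group and single bonds to C4 and C6. C6 is an imine carbon: it has a double bond to a nitrogen that carries one hydrogen, a methyl group and its single bond to C7. O8 is bonded to C4 alone. O8 and C6 are linked through C4 and C7, so the bond to be made joins the two ends of that stretch. The two nitrogen atoms and the two methyl groups stand outside the list of bonds that change.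

At the saddle point the reacting atoms C6, C7, C4 and O8 form a ring of four atoms. In the same step C7-C4 rises to a double bond and C4-O8 drops to a single bond.

What is new in the product is an oxygen bridge: O8 links C4 and C6, and a double bond joins C7 and C4. C6 bears O8 where it bore C7, C4 keeps its amino group, and C7 bears its hydrogen and its methyl group.

The geometries come from B3LYP-D3(BJ)/def2-SVP; the barriers, electronic energies in the gas phase, count from the minimum at the reactant end of the path. The barrier of this step: 82.5 kcal/mol at M06-2X/def2-TZVP; 82.2 kcal/mol at ωB97M-V/def2-TZVP; the move, -0.3 kcal/mol. For that change the class's median is -0.4 kcal/mol over 241 steps computed alike; eight of ten lie between -1.3 kcal/mol and +0.7 kcal/mol; this step lies inside that span. Between M06-2X/def2-TZVP and ωB97M-V/def2-TZVP the class's median move is small, -0.4 kcal/mol: on a next step of this class computed alike it is the allowance that counts: 1.1 kcal/mol around the barrier at M06-2X/def2-TZVP with the median added, as in eight of ten or more of these steps. For this step too the sum came within the allowance: 82.1 kcal/mol, 0.1 kcal/mol from its barrier at ωB97M-V/def2-TZVP; with nothing added the two barriers lie 0.3 kcal/mol apart; this step is itself among the 241 steps counted.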